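Notes to self on this series. Start with what sits where in the drawing, with the chloro member as the model: `C[C:1](=[CH2:2])[C:9](Cl)=[CH2:5].FC(F)[CH:3]=[O:4]>>C[C:1]1=[C:9](Cl)[CH2:5][C@H:3](C(F)F)[O:4][CH2:2]1`. The aldehyde `[O:4]=[CH:3]C(F)F` is the same partner in all four members: C3 bears one hydrogen and a difluoromethyl group, and O4 is double-bonded to C3. The other partner is a chain of four carbons, C2, C1, C9 and C5, with double bonds between C1 and C2 and between C9 and C5. C2 and C5 are the two methylene ends. C1 bears a methyl group in every member. C9 bears the group that varies, one bond away from C5 and one bond away from C1.

What has to happen is the same each time. C5-C3 forms and C2-O4 forms, two new bonds that close the ring. C3-O4 drops to a single bond. C1-C2 drops to a single bond, C5-C9 drops to a single bond, and C9-C1 rises to a double bond. Walking round the product `C[C:1]1=[C:9](Cl)[CH2:5][C@H:3](C(F)F)[O:4][CH2:2]1`, I go C1, C9, C5, C3, O4, C2 and back to C1, a ring of six atoms with one oxygen in it. The carbon bearing the difluoromethyl group ends up bonded to C5, and the ring oxygen ends up bonded to C2. The methyl group and the varied group stay on the two carbons of the new ring double bond.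

Now the members as drawn. In the chloro member and in the fluoro member `[CH2:2]=[C:1](C)[C:9](=[CH2:5])F`, a single halogen atom is bonded straight to C9. In the methoxy member `[CH2:2]=[C:1](C)[C:9](=[CH2:5])OC`, an oxygen is bonded to C9, and that oxygen carries a methyl group. In the methoxycarbonyl member `[CH2:2]=[C:1](C)[C:9](=[CH2:5])C(=O)OC`, C9 is bonded to the carbonyl carbon of an ester group. That gives three members with a lone-pair atom on C9 and one with a carbon there.

From the structures alone, the forecaster reasoned that the difluoromethyl group would make the aldehyde a rather electron-poor partner. The forecaster expected that the barrier would fall as the diene became richer in electrons at C5. The forecaster judged methoxy the strongest donor and expected it to give the lowest barrier. The ester group should drain C5 and should give the highest barrier. The forecaster thought that both halogens would donate a lone pair and also withdraw electrons, and that they would sit between those two. The forecaster argued that fluorine would be the better lone-pair donor and that the fluoro barrier would lie below the chloro one.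

Unless the sentence names something else, read every energy as electronic energy at ωB97M-V/def2-TZVP on geometries from B3LYP-D3(BJ)/def2-SVP in the gas phase and every barrier as measured from the separated molecules.

Now the barriers, taken all at once.

The blind forecast that the barriers would rise in the order the methoxy member, the fluoro member, the chloro member and the methoxycarbonyl member holds as far as the calculation tells them apart: in rising order of the barrier in electronic energy above the separated molecules at ωB97M-V/def2-TZVP//B3LYP-D3(BJ)/def2-SVP in the gas phase: the methoxy member, 15.8 kcal/mol; the chloro member, 18.6 kcal/mol, and the fluoro member, 18.8 kcal/mol, and the methoxycarbonyl member, 18.9 kcal/mol, about the same.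

Across the series the calculation spans a range of 3.1 kcal/mol between the lowest and the highest value of the barrier in electronic energy above the separated molecules at ωB97M-V/def2-TZVP//B3LYP-D3(BJ)/def2-SVP in the gas phase in the series. Energies taken straight from the geometry optimisations span a range of 2.7 kcal/mol between the lowest and the highest value of the barrier in electronic energy above the separated molecules at B3LYP-D3(BJ)/def2-SVP in the gas phase in the series.

What does the reaction energy do from member to member? In rising order of the reaction energy in electronic energy between the separate, relaxed molecules of the two sides at ωB97M-V/def2-TZVP//B3LYP-D3(BJ)/def2-SVP in the gas phase: the methoxycarbonyl member, -38.8 kcal/mol; the chloro member, -36.1 kcal/mol; the fluoro member, -34.1 kcal/mol; the methoxy member, -31.3 kcal/mol.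

The transition state comes next, lengths and then bond orders; the bond orders are of Wiberg's kind, in the IAO basis, at B3LYP-D3(BJ)/def2-SVP. Take the new carbon-carbon bond: in rising order of the length of C5-C3 at the transition state: the methoxy member, 1.88 Å; the chloro member, 2.03 Å, and the fluoro member, 2.03 Å, and the methoxycarbonyl member, 2.05 Å, about the same. For the new carbon-oxygen bond, in rising order of the length of C2-O4 at the transition state: the fluoro member, 2.12 Å, and the methoxycarbonyl member, 2.12 Å, and the chloro member, 2.13 Å, about the same; the methoxy member, 2.30 Å.

How far has each bond come on the bond-order count? In rising order of the share of its change in bond order that C5-C3 has made at the transition state: the methoxycarbonyl member, 45%, and the chloro member, 47%, and the fluoro member, 48%, about the same; the methoxy member, 56%. On the oxygen side, in rising order of the share of its change in bond order that C2-O4 has made at the transition state: the methoxy member, 22%; the chloro member, 30%, and the fluoro member, 31%, and the methoxycarbonyl member, 32%, about the same.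

For the position on the path, the transition state is early in all four members.

Then the two new bonds within a single member. C5-C3 is further along than C2-O4 at the transition state of the chloro member, and at the transition state of the fluoro member, C2-O4 is less advanced than C5-C3. Last note, on the methoxy member: at the transition state of the methoxy member, C2-O4 is less advanced than C5-C3.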